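In `[CH:7]#[N+:3][CH2-:1].CC(=O)OC[C:4]#[C:8]C>>CC(=O)OC[C:4]1=[C:8](C)[CH2:1][N:3]=[CH:7]1`, what happens when the acetoxymethyl group on C4 is replaced by a cyclopentyl group?

Two bonds have to be made in this step: C7-C4 forms, and C1-C8 forms. Nothing has to be cut completely, but C4-C8 and N3-C7, drawn triple in the reactants, are drawn double in the product. The two partners end up as one five-membered ring.

Now set the second reaction beside it: `[CH:7]#[N+:3][CH2-:1].C[C:8]#[C:4]C1CCCC1>>C[C:8]1=[C:4](C2CCCC2)[CH:7]=[N:3][CH2:1]1`. The labels are the same; only the group on C4 differs, acetoxymethyl in one member and cyclopentyl in the other. C4 gains a bond in this step, through C7-C4, so the change sits directly on a reacting atom. C8 carries a methyl group in both.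

That leaves three questions to keep in mind. How high is the barrier in each member? What does each transition state look like, bond by bond? And where does each step end?

For the energies, note that unless something else is named, an energy here is an electronic energy at ωB97M-V/def2-TZVP on geometries from B3LYP-D3(BJ)/def2-SVP in the gas phase, and a barrier is counted from the complex of the two partners. Now the barrier itself: from the acetoxymethyl member to the cyclopentyl member the barrier in electronic energy above the complex of the two partners at ωB97M-V/def2-TZVP//B3LYP-D3(BJ)/def2-SVP in the gas phase goes up by 4.1 kcal/mol, from 12.1 kcal/mol to 16.2 kcal/mol.

Next, open up each transition state. The bond orders are of Wiberg's kind, in the IAO basis and the charges are IAO charges, at B3LYP-D3(BJ)/def2-SVP. The changed group stands on C4, and the new bond at that carbon is C7-C4. How does it compare with its partner bond, C1-C8, in each member? At the transition state of the acetoxymethyl member, C1-C8 and C7-C4 are about equally far along, and C1-C8 and C7-C4 are about equally far along at the transition state of the cyclopentyl member. Where along the path does each saddle point sit? The transition state is early in both members. Beyond the two bonds, the two members are about the same in the mean share of their change in bond order that the two forming bonds have made, the charge on C7, the charge on C1, the charge on C4 and the synchronicity, all at the transition state.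

Another reacting atom to read is C8, the carbon that holds the methyl group. For this atom the calculation has C8 with a charge of -0.07 e at the transition state of the acetoxymethyl member, set beside C8 with a charge of -0.09 e at the transition state of the cyclopentyl member.

Finally, where does each step end? The reaction energy in electronic energy between the minima at the two ends of the path at ωB97M-V/def2-TZVP//B3LYP-D3(BJ)/def2-SVP in the gas phase for the cyclopentyl member, -87.0 kcal/mol, is higher than that for the acetoxymethyl member, -92.5 kcal/mol.

One last pair of barriers can stand beside the ones you have seen: the acetoxymethyl member has a barrier of 10.7 kcal/mol in electronic energy above the complex of the two partners at B3LYP-D3(BJ)/def2-SVP in the gas phase for the acetoxymethyl member, and the cyclopentyl member shows a barrier of 15.0 kcal/mol in electronic energy above the complex of the two partners at B3LYP-D3(BJ)/def2-SVP in the gas phase for the cyclopentyl member.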